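I start with what is drawn. The reactant is `CNC(=O)[C@H:9]1[CH:2]=[CH:7][CH:4]=[CH:5]1`, the product `CNC(=O)[C:9]1=[CH:2][CH:7]=[CH:4][CH2:5]1`. I see a five-membered carbon ring with two double bonds. C9 is the one saturated ring carbon. It carries H9 and, outside the ring, the carbonyl carbon of an N-methyl amide group. Its ring neighbours are C2 and C5. C2 is double-bonded to C7, C4 is double-bonded to C5, and C7-C4 is the single bond that links the two.

Now the product. The former H9 stands on C5, the neighbour of C9. C5 is now the saturated ring carbon. The amide group still hangs on C9, and C9 now belongs to a double bond.

I list the changes. H9-C9 breaks. H9-C5 forms. C9-C2 rises to a double bond. C2-C7 drops to a single bond. C7-C4 rises to a double bond. C4-C5 drops to a single bond. One hydrogen moves to the next ring atom, and the two double bonds move round the ring with it. In the transition state the amide carbonyl group is given as s-trans to the forming C9-C2 double bond.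

My questions are these. Where does H9 stand near each end of the path? Where on the path does the transition state lie? Do the bonds change in one go or in several? How high is the barrier?

Two conventions come in here. For the bonds, by bond order is meant the Wiberg bond order in the IAO basis. For the energies, the level is B3LYP-D3(BJ)/def2-SVP in the gas phase and the energies are given in electronic energy, unless something else is named; a barrier is counted from the minimum at the reactant end of the path.

I go to the reactant end and look at H9 and its two carbon partners. The calculation finds that at 7% of the stretch of the path in which the bonds change the electronic energy at B3LYP-D3(BJ)/def2-SVP in the gas phase is 9.5 kcal/mol above the minimum at the reactant end of the path, with H9-C5 at 1.89 Å (bond order 0.04), H9-C9 at 1.12 Å (0.81).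

Next I ask for the top of the path. In the computed path the transition state comes at 51% of the stretch of the path in which the bonds change. At that place I look at H9 between C9 and C5 again: at 51% of the stretch of the path in which the bonds change the electronic energy at B3LYP-D3(BJ)/def2-SVP in the gas phase is 22.9 kcal/mol above the minimum at the reactant end of the path, with H9-C5 at 1.33 Å (bond order 0.41), H9-C9 at 1.29 Å (0.45). Judged by how far the bond changes have come, the transition state is central.

How far along is each of the two bonds to H9 when it is half changed? For the old one, H9-C9 is half changed at 51% of the stretch of the path in which the bonds change. For the new one, H9-C5 is half changed at 55% of that stretch.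

One go or several? Along the path the bonds change in one stage.

Now the product end. I look at the same two distances once again, with H9 close to its new carbon. There at 97% of the stretch of the path in which the bonds change the electronic energy at B3LYP-D3(BJ)/def2-SVP in the gas phase is 3.8 kcal/mol above the minimum at the reactant end of the path, with H9-C5 at 1.13 Å (bond order 0.84), H9-C9 at 1.85 Å (0.04).

What remains is the height of the climb. The path itself has a barrier of 22.9 kcal/mol in electronic energy above the minimum at the reactant end of the path at B3LYP-D3(BJ)/def2-SVP in the gas phase. On the same geometries the second level yields a barrier of 23.6 kcal/mol in electronic energy above the minimum at the reactant end of the path at ωB97M-V/def2-TZVP//B3LYP-D3(BJ)/def2-SVP in the gas phase.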